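How high is the barrier for this step? Turn first to the drawing: `[Pd+:1](<-[OH:4][B-:3]([c:2]1ccc(F)cc1)(O)O)([c:5]1c(cc2ccccc2n1)[C@@H](c1cccs1)OCc1c(C)cc(cc1C)C)<-[P:6](C)(C)C>>[Pd:1]([c:5]1nc2ccccc2cc1[C@@H](c1sccc1)OCc1c(C)cc(C)cc1C)([c:2]1ccc(F)cc1)(<-[OH:4][B:3](O)O)<-[P:6](C)(C)C`. The change drawn is a transmetalation from a bound boronate. Pd1 holds C5 of a quinoline ring, P6 and O4. The ring carbon next to C5 bears a CH group that carries a thiophene ring and an ether chain ending in a methylated benzene ring. The phosphine is trimethylphosphine, bound through P6. B3 holds O4, the remaining hydroxy groups and C2 of a fluorophenyl ring. The drawing leaves it out, but C2 bridges B3 and Pd1 from the start. The neural network potential OrbMol v2 supplied both geometries and energies.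

The forecaster, given only this drawing, took the start for a tight ion pair, with cationic palladium held to an anionic borate through O4 and C2 already leaning onto Pd1 in the site opposite P6. The ring of Pd1, O4, B3 and C2 seemed largely preorganized, and C2 only had to slide from bridging to fully bound. An electron-rich borate, a mildly deactivated aryl group and an electrophilic metal all pointed to an easy shift, though C2 had to enter opposite a strong donor and the quinolinyl group crowded the neighbouring site, which led the forecaster to a modest barrier. The step also looked strongly downhill, since it ended charge separation in the gas phase, made a strong Pd1-C2 bond and left a neutral boron species held only by a weak dative bond from O4. From such a downhill step the forecaster pictured an early to middling saddle point, with C2-B3 only partly stretched and Pd1-C2 already well shortened.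

The zero is the first minimum, in gas-phase electronic energy, where nothing else is named. The calculation yields a 16.7 kcal/mol barrier in electronic energy. The path was traced from a single starting conformer. The guess for the barrier in electronic energy, 8.0 kcal/mol, lay 8.7 kcal/mol too low. That answers your question, and the free energy profile stands beside it with a free energy barrier of 16.2 kcal/mol at 298 K (low modes treated after Grimme). Now take the whole step from one end to the other. The end lies 2.9 kcal/mol above the start in electronic energy. In free energy at 298 K the end lies at 1.9 kcal/mol against the start. On the end minus the start in electronic energy the forecaster named -22.0 kcal/mol, which is 24.9 kcal/mol too low. The same profile holds a barrier of 13.8 kcal/mol in electronic energy for the way back.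

The potential aims to copy ωB97M-V with def2-TZVPD. Now take the geometry, which locates the saddle point along the path. The bond Pd1-C2 is completed, and C2-B3 is lost. Pd1-C2 measures 2.19 Å at the saddle point, against 2.43 Å at the start and 2.06 Å at the end. On the forming bond at the saddle point the forecaster gave 2.25 Å, which is 0.06 Å too long. C2-B3 passes from 1.65 Å at the start to 2.00 Å in the transition structure. The guess for the breaking bond at the saddle point, 1.85 Å, ended up 0.15 Å too short. Next, look at the rest of the metal and its surroundings. Around Pd1, C2 faces P6 and O4 faces C5 at the saddle point. The angle P6-Pd1-C2 goes from 168° at the saddle point to 173° at the end. Pd1-O4 is 2.15 Å at the start and 2.16 Å at the saddle. At the transition state B3-O4 comes to 1.47 Å; it is 1.55 Å at the start and 1.40 Å at the end. Pd1-P6 passes from 2.23 Å through 2.27 Å in the transition state to 2.34 Å. Keep in mind where this account stops. The other steps of the cycle were not computed.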